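Student: How far does the barrier of this one saddle point differ from one level of theory to another?

Tutor: Start with the step as drawn: `CC[N+:2](=[CH2:4])[B-:6](F)(F)[CH2:8]/[CH:1]=[CH:3]/C>>CC[N:2]([CH2:4][C@H:3](C)[CH:1]=[CH2:8])[B:6](F)F`. N2 carries an ethyl group, the boron B6, and the methylene carbon C4, to which it is joined by a double bond. B6 bears two fluorines and the methylene carbon C8. C8 is bonded to C1, C1 is double-bonded to C3, and C3 carries a methyl group. On the left, N2 has a formal positive charge and B6 a formal negative charge; the product on the right has neither.

As drawn, from left to right, this step is a transfer of the allyl group from boron to the imine carbon within the adduct of an allylborane with an imine, over a ring of six, giving an aminoborane.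

Reading both sides, C3-C4 forms and C8-B6 breaks. C1-C8 rises to a double bond, C3-C1 drops to a single bond, and N2-C4 drops to a single bond.

The saddle point and the minima on both sides were optimised at B3LYP-D3(BJ)/def2-SVP in the gas phase. At the saddle point the reacting atoms form a ring of six atoms, in a boat shape. Every other level here is a single-point energy on those same structures. Two questions are open. What does each other level do to the barrier? And how high is the barrier at each level?

For the energies that come now, unless something else is named, an energy here is an electronic energy at B3LYP-D3(BJ)/def2-SVP in the gas phase and a barrier is counted from the reactant at its lowest located minimum.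

Begin with the level that differs from the geometry's own level in its basis set alone: set against B3LYP-D3(BJ)/def2-SVP, B3LYP-D3(BJ)/def2-TZVP//B3LYP-D3(BJ)/def2-SVP raises the barrier, counted from the reactant at its lowest located minimum, by 1.4 kcal/mol; both barriers are in electronic energy in the gas phase.

Next stand three levels that share one functional and differ among themselves in basis set. For the first of them, set against B3LYP-D3(BJ)/def2-SVP, M06-2X/6-311+G(d,p)//B3LYP-D3(BJ)/def2-SVP raises the barrier, counted from the reactant at its lowest located minimum, by 3.2 kcal/mol; both barriers are in electronic energy in the gas phase. For the second, set against B3LYP-D3(BJ)/def2-SVP, M06-2X/6-31G(d)//B3LYP-D3(BJ)/def2-SVP raises the barrier, counted from the reactant at its lowest located minimum, by 1.9 kcal/mol; both barriers are in electronic energy in the gas phase. For the third, set against B3LYP-D3(BJ)/def2-SVP, M06-2X/def2-TZVP//B3LYP-D3(BJ)/def2-SVP raises the barrier, counted from the reactant at its lowest located minimum, by 3.2 kcal/mol; both barriers are in electronic energy in the gas phase.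

The remaining level has the basis set of the geometry's own level and a functional of its own: set against B3LYP-D3(BJ)/def2-SVP, ωB97X-D/def2-SVP//B3LYP-D3(BJ)/def2-SVP raises the barrier, counted from the reactant at its lowest located minimum, by 2.7 kcal/mol; both barriers are in electronic energy in the gas phase.

Now the barriers themselves, with the levels in the same order.

Keeping the structures of the saddle point and of the minima on both sides as B3LYP-D3(BJ)/def2-SVP gave them, the barrier in electronic energy above the reactant at its lowest located minimum in the gas phase is 11.6 kcal/mol at B3LYP-D3(BJ)/def2-SVP, 13.0 kcal/mol at B3LYP-D3(BJ)/def2-TZVP, 14.8 kcal/mol at M06-2X/6-311+G(d,p), 13.5 kcal/mol at M06-2X/6-31G(d), 14.8 kcal/mol at M06-2X/def2-TZVP and 14.3 kcal/mol at ωB97X-D/def2-SVP.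

The two ends of the path remain, and the levels keep their order here too. The step comes with a reaction energy of -23.8 kcal/mol between the reactant and the product, each at its lowest located minimum, in electronic energy at B3LYP-D3(BJ)/def2-SVP in the gas phase, and beside it stands a reaction energy of -23.6 kcal/mol between the reactant and the product, each at its lowest located minimum, in electronic energy at B3LYP-D3(BJ)/def2-TZVP//B3LYP-D3(BJ)/def2-SVP in the gas phase. The next two values are a reaction energy of -24.4 kcal/mol between the reactant and the product, each at its lowest located minimum, in electronic energy at M06-2X/6-311+G(d,p)//B3LYP-D3(BJ)/def2-SVP in the gas phase and a reaction energy of -25.7 kcal/mol between the reactant and the product, each at its lowest located minimum, in electronic energy at M06-2X/6-31G(d)//B3LYP-D3(BJ)/def2-SVP in the gas phase. Then come a reaction energy of -25.3 kcal/mol between the reactant and the product, each at its lowest located minimum, in electronic energy at M06-2X/def2-TZVP//B3LYP-D3(BJ)/def2-SVP in the gas phase and a reaction energy of -26.5 kcal/mol between the reactant and the product, each at its lowest located minimum, in electronic energy at ωB97X-D/def2-SVP//B3LYP-D3(BJ)/def2-SVP in the gas phase.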